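`c1(ccc(F)cc1C(=O)O)-c1ccc(cc1)Cn1c(n[c:6](c1CO)[Cl:4])CCCC.CCC[NH2:7]`

The bonds to look at are C6-N7 and C6-Cl4, in this reaction: `c1(ccc(F)cc1C(=O)O)-c1ccc(cc1)Cn1c(n[c:6](c1CO)[Cl:4])CCCC.CCC[NH2:7]>>OCc1[c:6](nc(n1Cc1ccc(cc1)-c1ccc(F)cc1C(=O)O)CCCC)[NH2+:7]CCC.[Cl-:4]`. C6-N7 forms and C6-Cl4 breaks. As drawn, the step is an attack of a neutral amine on a chlorine-bearing heteroaryl carbon. The substrate has a five-membered ring with two nitrogens. C6 is a carbon of that ring and carries the chlorine. N7 is the nitrogen of the propylamine. In the product N7 is bonded to C6 and bears a positive charge and two hydrogens, and the chlorine has left as chloride. Two neutral molecules stand on the left, and a cation and an anion on the right.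

Anyone planning this step wants one number for it, and there are several. How high is the barrier? In which kind of energy is it told? From where is it counted?

For a first answer, the scale is gas-phase electronic energy, from the isolated molecules, where nothing else is named. Behind both geometries and energies stands a neural network potential, OrbMol v2. On that footing the step faces a 35.8 kcal/mol barrier, in electronic energy, above the separated molecules. The path was traced from a single initial conformer.

What becomes of that figure when we turn to free energy? The soft vibrations need a word here. The treatment of low modes after Grimme places each vibration's entropy between that of a harmonic oscillator and that of a free rotor, the softer the vibration, the closer to the rotor, while zero-point energy and enthalpy stay harmonic. In free energy the calculation finds a 50.4 kcal/mol barrier, in free energy (Grimme's treatment of low modes, 298 K, 1 atm), above the separated molecules. Put as a shift, on the scale of free energy, the barrier counted from the separate molecules stands 14.6 kcal/mol higher than in electronic energy.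

A reaction of two partners also leaves open the zero of the count. How far apart do the two zeros lie? From the complex of the two partners the electronic barrier is 9.2 kcal/mol higher than from the isolated molecules. The saddle point then stands at a 45.0 kcal/mol barrier, in electronic energy, above the partners' complex. Its free-energy counterpart is a 46.0 kcal/mol barrier, in free energy, above the partners' complex.

What remains is where the step leads. The step has a -14.5 kcal/mol reaction energy, in electronic energy, between the two end minima, where the products remain together as an ion pair (a count that starts at the reactant complex). The potential aims to copy ωB97M-V with def2-TZVPD. The energy of the saddle point was lowered by three tenths of a kcal/mol, to agree with DFT on like steps.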